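B: In `C[N+:5]([B-:7](F)(F)[CH2:2][C:4](C(F)F)=[CH2:9])=[CH2:3]>>C[N:5]([B:7](F)F)[CH2:3][CH2:9][C:4](C(F)F)=[CH2:2]`, how far have the changing bonds got at the saddle point, and what does passing it cost?

A: The step drawn here, read from left to right, is a transfer of the allyl group from boron to the imine carbon within the adduct of an allylborane with an imine, over a ring of six, giving an aminoborane.

B: Take the drawing atom by atom. Which bonds have to form and break, and what sits on the reacting atoms?

A: C9-C3 forms and C2-B7 breaks. C3 is the imine carbon, doubly bonded to N5, and N5 also carries a methyl group and B7. Besides N5, B7 carries two fluorines and C2. C2 is joined to C4, the carbon that bears the difluoromethyl group, and C9 is the methylene end on C4. N5 has the formal plus charge and B7 the formal minus charge.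

B: And the bonds in between?

A: C4-C2 rises to a double bond, C9-C4 drops to a single bond, and N5-C3 drops to a single bond.

B: What does the saddle point look like?

A: At the transition state the reacting atoms form a ring of six atoms, a chair. The optimised structure has 2.08 Å for C9-C3 and 1.81 Å for C2-B7 at the transition state. Set beside these are C2-B7 measuring 1.64 Å at the reactant end of the path and C9-C3 measuring 1.54 Å at the product end of the path.

B: How far has each bond come, and where on the path does that place the saddle point?

A: By bond order is meant the Wiberg bond order in the IAO basis, by charge the IAO charge, at B3LYP-D3(BJ)/def2-SVP. C9-C3 has made 43% of its change in bond order at the transition state, and C2-B7 has made 30% of its change in bond order. The two forming and breaking bonds have made 37% of their change in bond order on average, and the transition state is early. The path runs in one stage.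

B: What about the boron-nitrogen bond, drawn single on both sides?

A: The saddle point carries a B7-N5 bond order of 0.86 at the transition state, beside an N5-C3 bond order of 1.41.

B: Does the charge on the two carbons of the new bond shift?

A: For C3 the calculation has -0.05 e on C3 at the reactant end of the path, then -0.09 e on C3 at the transition state. For C9 it has -0.32 e on C9 at the reactant end of the path, then -0.30 e on C9 at the transition state.

B: Now the cost. How high is the barrier?

A: Unless the sentence names something else, read every energy as free energy (low modes after Grimme, 1 M) at ωB97M-V/def2-TZVP on geometries from B3LYP-D3(BJ)/def2-SVP in the gas phase and every barrier as measured from the minimum at the reactant end of the path. In the calculation, on the geometries optimised at B3LYP-D3(BJ)/def2-SVP, the saddle point's and those of the minima on both sides, the barrier in free energy (low modes after Grimme, 1 M) above the minimum at the reactant end of the path in the gas phase comes to 6.8 kcal/mol at B3LYP-D3(BJ)/def2-SVP, 8.5 kcal/mol at B3LYP-D3(BJ)/def2-TZVP, 7.8 kcal/mol at M06-2X/6-31G(d), 10.1 kcal/mol at ωB97X-D/6-311+G(d,p) and 10.3 kcal/mol at ωB97M-V/def2-TZVP.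

B: And where does the step end?

A: The calculation gives a -22.1 kcal/mol reaction energy in free energy (low modes after Grimme, 1 M) between the minima at the two ends of the path at ωB97M-V/def2-TZVP//B3LYP-D3(BJ)/def2-SVP in the gas phase.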